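In `CO[Si:8]C.C[Si](C)(C)C[SiH3:4]>>CO[Si@H:8](C)[SiH2:4]C[Si](C)(C)C` three bonds are at stake: Si8-Si4 and Si8-H4 have to form, and Si4-H4 has to break. As drawn, from left to right, this step is an insertion of a silylene into the Si-H bond of a hydrosilane. Read the two sides of the arrow with care. On the left, Si8 carries a methoxy group and a methyl group and has only these two bonds as drawn. Si4 bears a methylene group linked to a trimethylsilyl group, and two hydrogens besides H4. On the right, Si8 holds four groups: methoxy, methyl, the former H4 and Si4.

How high is the barrier to this change? And when somebody quotes a single number for it, what has to be known about that number: which kind of energy, counted from which zero, at which level?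

Unless something else is named, barriers are counted from the separated molecules and given in electronic energy, in the gas phase, at ωB97M-V/def2-TZVP//B3LYP-D3(BJ)/def2-SVP. On that footing the saddle point stands at a barrier of 8.3 kcal/mol at ωB97M-V/def2-TZVP//B3LYP-D3(BJ)/def2-SVP in the gas phase, in electronic energy, above the separated molecules.

What do the vibrations of the molecules contribute to that bare figure? The saddle point then has a barrier of 9.2 kcal/mol at ωB97M-V/def2-TZVP//B3LYP-D3(BJ)/def2-SVP in the gas phase, in electronic energy with zero-point energy, above the separated molecules. Going from electronic energy to electronic energy with zero-point energy at B3LYP-D3(BJ)/def2-SVP in the gas phase moves the barrier, counted from the separated molecules, by 0.9 kcal/mol: the two values count as about the same.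

What of the thermal terms? The calculation has a barrier of 8.5 kcal/mol at ωB97M-V/def2-TZVP//B3LYP-D3(BJ)/def2-SVP in the gas phase, in enthalpy, above the separated molecules. Going from electronic energy to enthalpy at B3LYP-D3(BJ)/def2-SVP in the gas phase moves the barrier, counted from the separated molecules, by 0.2 kcal/mol: the two values count as about the same.

The free energy of activation is the difference in free energy between the transition state and the separated reactants in their standard state, the quantity that enters the rate constant. For this step the computed value is a barrier of 22.7 kcal/mol at ωB97M-V/def2-TZVP//B3LYP-D3(BJ)/def2-SVP in the gas phase, in free energy (harmonic, 1 atm), above the separated molecules. Going from electronic energy to free energy (harmonic, 1 atm) at B3LYP-D3(BJ)/def2-SVP in the gas phase raises the barrier, counted from the separated molecules, by 14.4 kcal/mol.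

Does the treatment of the low vibrational modes matter? Handled the other way, they give a barrier of 23.0 kcal/mol at ωB97M-V/def2-TZVP//B3LYP-D3(BJ)/def2-SVP in the gas phase, in free energy (low modes after Grimme, 1 atm), above the separated molecules. Going from electronic energy to free energy (low modes after Grimme, 1 atm) at B3LYP-D3(BJ)/def2-SVP in the gas phase raises the barrier, counted from the separated molecules, by 14.7 kcal/mol.

The standard state is the last choice to examine. With harmonic modes, the other standard state comes to a barrier of 20.8 kcal/mol at ωB97M-V/def2-TZVP//B3LYP-D3(BJ)/def2-SVP in the gas phase, in free energy (harmonic, 1 M), above the separated molecules. Going from electronic energy to free energy (harmonic, 1 M) at B3LYP-D3(BJ)/def2-SVP in the gas phase raises the barrier, counted from the separated molecules, by 12.5 kcal/mol. With the low modes treated as before, the figure is a barrier of 21.1 kcal/mol at ωB97M-V/def2-TZVP//B3LYP-D3(BJ)/def2-SVP in the gas phase, in free energy (low modes after Grimme, 1 M), above the separated molecules. Going from electronic energy to free energy (low modes after Grimme, 1 M) at B3LYP-D3(BJ)/def2-SVP in the gas phase raises the barrier, counted from the separated molecules, by 12.8 kcal/mol.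

What remains if the structures stay and the method of taking the energy changes? One set of structures, the saddle point and the minima on both sides as optimised at B3LYP-D3(BJ)/def2-SVP, gives a barrier in electronic energy above the separated molecules in the gas phase of 7.6 kcal/mol at B3LYP-D3(BJ)/def2-SVP, 2.0 kcal/mol at PBE0-D3(BJ)/def2-SVP, 6.9 kcal/mol at ωB97X-D/def2-TZVP and 8.3 kcal/mol at ωB97M-V/def2-TZVP. How far does each level stand from the one that produced the geometries? With B3LYP-D3(BJ)/def2-SVP as the reference, PBE0-D3(BJ)/def2-SVP//B3LYP-D3(BJ)/def2-SVP gives a barrier, counted from the separated molecules, that is 5.6 kcal/mol lower, in electronic energy in the gas phase. In the second comparison, with B3LYP-D3(BJ)/def2-SVP as the reference, ωB97X-D/def2-TZVP//B3LYP-D3(BJ)/def2-SVP moves the barrier, counted from the separated molecules, by no more than 0.7 kcal/mol, in electronic energy in the gas phase: the two values count as about the same.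

Where does the step lead? The path shows a reaction energy of -36.2 kcal/mol at B3LYP-D3(BJ)/def2-SVP in the gas phase, in electronic energy, between the minima at the two ends of the path. The calculation finds a reaction energy of -34.3 kcal/mol at ωB97M-V/def2-TZVP//B3LYP-D3(BJ)/def2-SVP in the gas phase, in electronic energy, between the minima at the two ends of the path.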